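I look at the drawing first. `O=c1oc2c(cccc2)c[c:6]1[C:3]([N:4]([CH2:2][C@@H]1CN(CCC1)C1Cc2ccccc2C1)[CH2:5]CN(C)C)=[O:1]` I start at the dimethylamino end. From that nitrogen, a short carbon chain runs to C5, and C5 is bonded to N4. I set N4 aside for a moment and walk out along its other arm. C2 is a methylene that joins N4 to a stereocentre on a piperidine ring. The ring nitrogen carries an indane through its saturated ring. I come back to N4. Its last bond goes to C3, the carbonyl carbon that holds O1. C3 is also bonded to C6, a ring carbon of a coumarin, and C6 stands beside the lactone carbonyl. The motion is a turn around the bond from carbon to nitrogen of a tertiary amide. I now have both flanking arms on N4 and the coumarin on C3 in view. Behind the energies and coordinates stands the neural network potential OrbMol v2.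

The drawing leaves questions. Which arm of N4 lies beside O1 at each end? Where do the arms go at the top? Do the bonds of N4 stay in one plane? Does the coumarin stay still? What does the climb cost?

At the outset C2 stands on the side of O1, and at the finish C5 does. I read the torsions next. The dihedral angle O1-C3-N4-C2 passes from about 0° at the outset to -65° at the top and to about -175° at the finish. The torsion O1-C3-N4-C5 reads 63° at the top, against about 150° at the outset and about 0° at the finish. At the top both groups on N4 lean toward O1, one on each face of the carbonyl plane. Now I turn to the axle. At the outset C3-N4 is 1.36 Å, at the top 1.43 Å, at the finish 1.35 Å. At the top the total of the bond angles around N4 comes to about 335°; it is 355° at the outset and 360° at the finish. I check the bonds around C3. At the top C3-O1 stands at 1.21 Å; it is 1.22 Å at the outset and 1.22 Å at the finish. C3-C6 measures 1.50 Å at the top, against 1.51 Å at the outset and 1.50 Å at the finish. A turn about C3-C6 comes with the motion.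

The potential approximates ωB97M-V with def2-TZVPD. I turn to the energies. The zero is the starting form, with gas-phase electronic energy. The climb costs a 12.0 kcal/mol barrier. The path was followed from a single initial conformer. The step ends 2.8 kcal/mol above its start. I also note 9.2 kcal/mol for the reverse step. Only one of the two ways over the top was followed.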